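`c1cc(C/[C:4](=[O+:8]/[O-:1])[CH2:5]c2ccncc2)ccn1`

C4 bears O8, and O8 bears the end oxygen O1; O8 is drawn with a positive formal charge and O1 with a negative one. Next to C4 stands C5, which holds H5 and a pyridyl ring. The other substituent on C4 is a pyridylmethyl group. The step as drawn is `c1cc(C/[C:4](=[O+:8]/[O-:1])[CH2:5]c2ccncc2)ccn1>>c1cc(C/[C:4]([O:8][OH:1])=[CH:5]/c2ccncc2)ccn1`.

The step drawn here, read from left to right, is a 1,4-shift of a hydrogen from the syn alkyl group of a carbonyl oxide to its end oxygen.

Which bonds change? The H5-C5 bond breaks and the H5-O1 bond forms. C5-C4 rises to a double bond and C4-O8 drops to a single bond.

How high should the climb be, and how much energy should the step release? The forecaster reasoned that the end oxygen would be strongly basic and that H5 would lie close to it. The forecaster expected the pyridyl ring on C5 to bring the barrier below that of a plain alkyl case. It thought that the cyclic geometry should limit how low the barrier could go. The forecaster concluded that turning the high-energy oxide into a conjugated product should release energy clearly.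

What convention do the energies follow? Unless something else is named, an energy here is an electronic energy at ωB97M-V/def2-TZVP on geometries from B3LYP-D3(BJ)/def2-SVP in the gas phase, and a barrier is counted from the reactant at its lowest located minimum.

How high is the saddle point? The calculation finds a barrier in electronic energy above the reactant at its lowest located minimum at ωB97M-V/def2-TZVP//B3LYP-D3(BJ)/def2-SVP in the gas phase that comes to 19.2 kcal/mol. The blind forecast of 15.0 kcal/mol for the barrier in electronic energy above the reactant at its lowest located minimum at ωB97M-V/def2-TZVP//B3LYP-D3(BJ)/def2-SVP in the gas phase was 4.2 kcal/mol too low.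

What do the other kinds of energy make of this saddle point? Zero-point energy is the vibrational energy that a molecule keeps even at absolute zero. With it the saddle point shows a barrier in electronic energy with zero-point energy above the reactant at its lowest located minimum at ωB97M-V/def2-TZVP//B3LYP-D3(BJ)/def2-SVP in the gas phase that comes to 16.7 kcal/mol. Thermal terms come next, and enthalpy brings a barrier in enthalpy above the reactant at its lowest located minimum at ωB97M-V/def2-TZVP//B3LYP-D3(BJ)/def2-SVP in the gas phase that comes to 16.5 kcal/mol. The harmonic treatment of free energy gives a barrier in free energy (harmonic, 1 atm) above the reactant at its lowest located minimum at ωB97M-V/def2-TZVP//B3LYP-D3(BJ)/def2-SVP in the gas phase that comes to 15.7 kcal/mol. Low modes handled after Grimme bring a barrier in free energy (low modes after Grimme, 1 atm) above the reactant at its lowest located minimum at ωB97M-V/def2-TZVP//B3LYP-D3(BJ)/def2-SVP in the gas phase that comes to 16.3 kcal/mol. With the other standard state, the harmonic free energy shows a barrier in free energy (harmonic, 1 M) above the reactant at its lowest located minimum at ωB97M-V/def2-TZVP//B3LYP-D3(BJ)/def2-SVP in the gas phase that comes to 15.7 kcal/mol. The low-mode treatment in that standard state shows a barrier in free energy (low modes after Grimme, 1 M) above the reactant at its lowest located minimum at ωB97M-V/def2-TZVP//B3LYP-D3(BJ)/def2-SVP in the gas phase that comes to 16.3 kcal/mol.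

Where does the count start? So far the zero has been the reactant at its lowest located minimum. The minimum at the reactant end of the path is a starting point of its own, and from there the calculation has a barrier in electronic energy above the minimum at the reactant end of the path at ωB97M-V/def2-TZVP//B3LYP-D3(BJ)/def2-SVP in the gas phase that comes to 17.2 kcal/mol.

Where does the step lead? The path shows a reaction energy of -18.3 kcal/mol in electronic energy between the minima at the two ends of the path at ωB97M-V/def2-TZVP//B3LYP-D3(BJ)/def2-SVP in the gas phase. The same path carries a reaction energy of -17.3 kcal/mol in electronic energy between the minima at the two ends of the path at B3LYP-D3(BJ)/def2-SVP in the gas phase. The two sides show a reaction energy of -19.1 kcal/mol in electronic energy between the separate, relaxed molecules of the two sides at ωB97M-V/def2-TZVP//B3LYP-D3(BJ)/def2-SVP in the gas phase. The blind forecast of -22.0 kcal/mol for the reaction energy in electronic energy between the separate, relaxed molecules of the two sides at ωB97M-V/def2-TZVP//B3LYP-D3(BJ)/def2-SVP in the gas phase was 2.9 kcal/mol too low.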